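Two bonds have to be made in `COC(=O)C[N+:2](=[CH2:1])[O-:3].CN(C)C(=O)[C:8]#[CH:5]>>COC(=O)C[N:2]1[CH2:1][C:8](C(=O)N(C)C)=[CH:5][O:3]1`: C1-C8 and O3-C5. No bond is drawn as breaking. C1-N2 drops to a single bond, and the triple bond C8-C5 ends as a double bond. C1 is the methylene end of the nitrone, O3 is its oxygen, C8 carries the dimethylamide group and C5 carries a hydrogen. The drawn product holds a ring of five atoms: N2, C1, C8, C5 and O3.

As drawn, from left to right, this step is a 1,3-dipolar cycloaddition of a nitrone to an alkyne.

How high is the saddle point between these two ends? Here the level is ωB97M-V/def2-TZVP//B3LYP-D3(BJ)/def2-SVP in the gas phase, energies are told in electronic energy and a barrier is measured from the separated molecules, save where something else is named. For this step the calculation gives a 6.9 kcal/mol barrier above the separated molecules, in electronic energy at ωB97M-V/def2-TZVP//B3LYP-D3(BJ)/def2-SVP in the gas phase.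

What happens to that number once zero-point energy enters? The same saddle point now has an 8.5 kcal/mol barrier above the separated molecules, in electronic energy with zero-point energy at ωB97M-V/def2-TZVP//B3LYP-D3(BJ)/def2-SVP in the gas phase. On the geometry level, the shift reads like this: at B3LYP-D3(BJ)/def2-SVP in the gas phase, electronic energy with zero-point energy in place of electronic energy raises the barrier, counted from the separated molecules, by 1.6 kcal/mol.

What does enthalpy make of it? The enthalpy of activation is the heat content of the saddle point minus that of the separated molecules, with the thermal motion of each counted in. For this step, the calculation has a 7.9 kcal/mol barrier above the separated molecules, in enthalpy at ωB97M-V/def2-TZVP//B3LYP-D3(BJ)/def2-SVP in the gas phase. At B3LYP-D3(BJ)/def2-SVP in the gas phase, enthalpy in place of electronic energy moves the barrier, counted from the separated molecules, by 1.0 kcal/mol: the two values count as about the same.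

And free energy? Here the step carries a 22.0 kcal/mol barrier above the separated molecules, in free energy (harmonic, 1 atm) at ωB97M-V/def2-TZVP//B3LYP-D3(BJ)/def2-SVP in the gas phase. At B3LYP-D3(BJ)/def2-SVP in the gas phase, free energy (harmonic, 1 atm) in place of electronic energy raises the barrier, counted from the separated molecules, by 15.1 kcal/mol.

How do the low modes enter? Treated by Grimme's scheme, they give a 22.8 kcal/mol barrier above the separated molecules, in free energy (low modes after Grimme, 1 atm) at ωB97M-V/def2-TZVP//B3LYP-D3(BJ)/def2-SVP in the gas phase.

What does the standard state contribute? With the harmonic treatment, the step has a 20.1 kcal/mol barrier above the separated molecules, in free energy (harmonic, 1 M) at ωB97M-V/def2-TZVP//B3LYP-D3(BJ)/def2-SVP in the gas phase. With the low modes after Grimme, the calculation arrives at a 20.9 kcal/mol barrier above the separated molecules, in free energy (low modes after Grimme, 1 M) at ωB97M-V/def2-TZVP//B3LYP-D3(BJ)/def2-SVP in the gas phase.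

Where does the step lead? It ends in `COC(=O)CN1CC(C(=O)N(C)C)=CO1`. The path has a -47.2 kcal/mol reaction energy between the minima at the two ends of the path, in electronic energy at ωB97M-V/def2-TZVP//B3LYP-D3(BJ)/def2-SVP in the gas phase. It also has a -45.2 kcal/mol reaction energy between the minima at the two ends of the path, in electronic energy at B3LYP-D3(BJ)/def2-SVP in the gas phase.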